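Notes on this step, reading the drawing before anything else: `C[C:1](C)(C)[CH:8](O)[NH:3][CH3:7]>>O[CH-:8][NH+:3]=[CH2:7].C[CH:1](C)C`. By its class are meant the steps of two public data sets, computed anew, that share its pattern of bonds formed, broken and changed in order between the same elements.

In the reactant `[CH3:7][NH:3][CH:8](O)[C:1](C)(C)C`, a hemiaminal, the groups crowd onto one carbon. C8 carries a hydroxyl group, one hydrogen, the nitrogen N3 and a tert-butyl group, whose quaternary carbon is C1. Beside its bond to C8, C1 bears three methyl groups. N3 is a secondary amine nitrogen: it has one hydrogen, C8 on one side and the methyl carbon C7 on the other. C7 has three hydrogens, and H7 is one of them. The drawing of the reactant shows no formal charge.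

Now the changes. Two bonds break and one forms. C1-C8 breaks, and that takes the tert-butyl group off C8. C7-H7 breaks and C1-H7 forms, in the same step, so H7 leaves the methyl carbon and ends on C1. C7-N3 rises to a double bond. C8-N3 is drawn as a single bond on both sides. At the saddle point, the reacting atoms C1, C8, N3, C7 and H7 form a ring of five atoms.

Two molecules come out of this. One is isobutane, `C[CH:1](C)C`, with H7 as the new hydrogen on C1. The other is `[CH2:7]=[NH+:3][CH-:8]O`, which is neutral overall and has two formal charges: plus on N3, which keeps its hydrogen, and minus on C8, which keeps its hydroxyl group and its hydrogen. C7 is now a methylene end.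

The geometries come from B3LYP-D3(BJ)/def2-SVP; the barriers, electronic energies in the gas phase, count from the minimum at the reactant end of the path. From B3LYP/def2-SVP to B3LYP-D3(BJ)/def2-SVP this step's barrier goes from 83.2 kcal/mol to 82.9 kcal/mol: by -0.3 kcal/mol. For that change the class's median is -0.2 kcal/mol over 79 steps computed alike; eight of ten lie between -0.6 kcal/mol and +0.7 kcal/mol; this step lies inside that span. Between B3LYP/def2-SVP and B3LYP-D3(BJ)/def2-SVP the class's median move is small, -0.2 kcal/mol: on a next step of this class computed alike it is the allowance that counts: 0.9 kcal/mol around the barrier at B3LYP/def2-SVP with the median added, as in eight of ten or more of these steps. This step's own sum, 83.0 kcal/mol, misses its barrier at B3LYP-D3(BJ)/def2-SVP by 0.1 kcal/mol: within the allowance; taken as it is, the barrier at B3LYP/def2-SVP misses that at B3LYP-D3(BJ)/def2-SVP by 0.3 kcal/mol; this step is one of the 79 steps counted. On the same geometries the more reliable ωB97M-V/def2-TZVP gives this step a barrier of 92.8 kcal/mol.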